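`CC(=O)OC[CH2:2][C:5](=O)[N:9]=[N+:7]=[N-:3]>>CC(=O)OC[CH2:2][N:9]=[C:5]=O.[N:7]#[N:3]`

`COC(=O)O[CH2:2][C:5](=O)[N:9]=[N+:7]=[N-:3]>>COC(=O)O[CH2:2][N:9]=[C:5]=O.[N:7]#[N:3]`

One class holds both reactions shown: taken from left to right as drawn, either one is a Curtius rearrangement.

The acetoxymethyl member and the methoxycarbonyloxy member share one reacting unit: the methylene carbon C2 is bonded to the carbonyl carbon C5, which carries the azide chain N9, N7, N3. The left-hand side of each reaction holds a single molecule, an acyl azide. The right-hand side holds two molecules, an isocyanate and dinitrogen. The isocyanate contains C2, N9 and C5, and the dinitrogen consists of N7 and N3. The right-hand side has one new single bond, C2-N9. Two bonds of the left-hand side are gone: C2-C5 and N9-N7. Two others differ in drawn order: C5-N9, single on the left, is double on the right, and N7-N3, double on the left, is triple on the right. The one group that is changed stands on C2. In the acetoxymethyl member it is the acetoxymethyl group, joined to C2 through its methylene carbon. In the methoxycarbonyloxy member it is the methoxycarbonyloxy group, joined to C2 through an oxygen atom. On both sides of each reaction the group sits directly on C2, an atom whose bonds change. C2 holds the group and C5 on the left-hand side, and the group and N9 on the right-hand side.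

A difference of 1.0 kcal/mol or less is too close to call; above that, the lower reaction energy is the more negative or less positive one; both reaction energies are defined alike: the difference between the separate, relaxed molecules of the two sides, with the left-hand side subtracted; the same structures, those optimised at B3LYP-D3(BJ)/def2-SVP, are used at both levels; the reaction energies compared are electronic ones, for the gas phase.

At M06-2X/def2-TZVP the reaction energy of the acetoxymethyl member is -53.1 kcal/mol and that of the methoxycarbonyloxy member -55.5 kcal/mol; the methoxycarbonyloxy member's reaction energy is the lower of the two, by 2.4 kcal/mol.

For the reaction energy at ωB97M-V/def2-TZVP the calculation returns -53.3 kcal/mol for the acetoxymethyl member and -56.1 kcal/mol for the methoxycarbonyloxy member; the methoxycarbonyloxy member's reaction energy is the lower of the two, by 2.8 kcal/mol.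

The difference, the methoxycarbonyloxy member's reaction energy less the acetoxymethyl member's, is itself a reaction energy: that of a formal exchange, the methoxycarbonyloxy member's reaction run forwards and the acetoxymethyl member's run backwards.

The acetoxymethyl member's reaction energy shifts by -0.2 kcal/mol between M06-2X/def2-TZVP and ωB97M-V/def2-TZVP; the methoxycarbonyloxy member's shifts by -0.6 kcal/mol; that takes the difference from -2.4 kcal/mol to -2.8 kcal/mol: a change of 0.4 kcal/mol.

Within the class (297 counted pairs from 203 reactions), by size, reaction energies shift by 0.2 kcal/mol in the median and differences change by 0.1 kcal/mol; eight in ten differences change by no more than 0.3 kcal/mol; 143 pairs can be ranked at M06-2X/def2-TZVP, and at ωB97M-V/def2-TZVP the ranking is unchanged in 138, reversed in none and lost, as too close, in 5; this pair is one of the pairs counted for the class.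

If a pair is a new one of this class, the difference at ωB97M-V/def2-TZVP can be put equal to the one at M06-2X/def2-TZVP, a rule that is off by 0.3 kcal/mol or less eight times out of ten; of the 143 ranked pairs the ranking survives in 138; for a single reaction energy the median shift is 0.2 kcal/mol: at least twice a difference's 0.1 kcal/mol; the 0.3 kcal/mol reflects how the differences scatter, not how accurate either level is.

Carried over unchanged, this pair's difference would be off by 0.4 kcal/mol, outside the 0.3 kcal/mol allowed; and the methoxycarbonyloxy member keeps the lower reaction energy from M06-2X/def2-TZVP to ωB97M-V/def2-TZVP.

How often such an estimate holds was counted on some computed cases of the class; for further cases it may hold less often.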